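`CCC(=O)c1cn[c:3]([N:1]=[N+:4]=[N-:7])[n:2]c1`

A: The first thought on seeing the structures went to the azide on C3 and to the ring nitrogen N2 next to it: `CCC(=O)c1cn[c:3]([N:1]=[N+:4]=[N-:7])[n:2]c1>>CCC(=O)c1cn[c:3]2[n:1][n:4][n:7][n:2]2c1`.

A: The step drawn here, read from left to right, is an azide-tetrazole ring closure.

B: Read the drawing for me. What is bonded to what?

A: The azide chain runs N1, N4, N7 outward from C3. C3 sits in a six-membered ring with two ring nitrogens, and N2 is one of them. The ring carbon opposite C3 carries a propanoyl ketone. In the drawn product a five-membered ring is fused to the six-membered ring.

B: Which bond is new?

A: N2-N7 forms, and it is the one new bond.

B: How did the forecaster picture that closure?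

A: The forecaster reasoned that the lone pair of N2 would attack N7 while the azide chain bent.

B: What part would the ketone play?

A: The forecaster expected the ketone to pull electron density out of the ring. That would make N2 a weaker nucleophile and would favour the open azide. The barrier should then be somewhat higher than for a ring without such a group.

B: Was anything expected to pull the other way?

A: The forecaster argued that a closure within one molecule would keep the cost of reaching the right geometry in check. It thought that the stabilisation of the new ring would already develop at the transition state. The forecaster concluded that these influences would meet at one figure for the barrier.

B: And the geometry at the saddle point?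

A: The forecaster expected N2-N7 to be stretched beyond the final ring bond and yet to be shorter than in the reactant. It reasoned that the bending of the azide and the formation of the bond would both be partly advanced. It concluded that the transition state would be central.

B: Then let us go to the calculation. What is the convention for its energies?

A: The convention is simple to state: the level is ωB97M-V/def2-TZVP//B3LYP-D3(BJ)/def2-SVP in the gas phase and the energies are given in electronic energy, unless something else is named; a barrier is counted from the minimum at the reactant end of the path.

B: Take a side question next. How far does a surrounding continuum move the barrier?

A: The conductor-like model comes up first: going from the gas phase to a conductor-like polarizable continuum model of toluene at B3LYP-D3(BJ)/def2-SVP, in electronic energy, moves the barrier, counted from the reactant at its lowest located minimum, by 0.8 kcal/mol, which counts as about the same, and going from the gas phase to a conductor-like polarizable continuum model of acetonitrile at B3LYP-D3(BJ)/def2-SVP, in electronic energy, lowers the barrier, counted from the reactant at its lowest located minimum, by 1.5 kcal/mol. The density-based model comes next: going from the gas phase to the SMD (solvation model based on density) continuum model of toluene at B3LYP-D3(BJ)/def2-SVP, in electronic energy, lowers the barrier, counted from the reactant at its lowest located minimum, by 1.5 kcal/mol, and going from the gas phase to the SMD (solvation model based on density) continuum model of acetonitrile at B3LYP-D3(BJ)/def2-SVP, in electronic energy, lowers the barrier, counted from the reactant at its lowest located minimum, by 2.5 kcal/mol.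

B: Now the main figure. How high is the climb?

A: With the saddle point and the minima on both sides kept as optimised at B3LYP-D3(BJ)/def2-SVP, the barrier in electronic energy above the minimum at the reactant end of the path in the gas phase comes to 24.6 kcal/mol at B3LYP-D3(BJ)/def2-SVP, 22.3 kcal/mol at B3LYP/6-31G(d), 25.1 kcal/mol at M06-2X/6-31G(d), 23.8 kcal/mol at PBE0-D3(BJ)/def2-TZVP and 23.9 kcal/mol at ωB97M-V/def2-TZVP. The blind forecast of 22.0 kcal/mol for the barrier in electronic energy above the minimum at the reactant end of the path at ωB97M-V/def2-TZVP//B3LYP-D3(BJ)/def2-SVP in the gas phase lies 1.9 kcal/mol under the calculated value and counts as a hit.

B: What separates the two ends of the path?

A: Between them stands a reaction energy in electronic energy between the minima at the two ends of the path at ωB97M-V/def2-TZVP//B3LYP-D3(BJ)/def2-SVP in the gas phase that comes to 1.7 kcal/mol.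

B: Now the forming bond. How long is it at the saddle point?

A: The closed ring comes with an N2-N7 distance of 1.35 Å at the product end of the path, and the optimised saddle point has an N2-N7 distance of 1.94 Å at the transition state. The forecast of 1.95 Å for N2-N7 is 0.01 Å longer than the calculated value and counts as a hit.

B: How far have the changing bonds come by then?

A: One note on the terms: bond orders are Wiberg bond orders in the IAO basis and charges are IAO charges, at B3LYP-D3(BJ)/def2-SVP. The saddle point shows an N2-N7 bond order of 0.47 at the transition state, a C3-N1 bond order of 1.24 and an N4-N7 bond order of 2.10.

B: What about the two atoms that meet?

A: The reactant end of the path has N2 with a charge of -0.33 e at the reactant end of the path and N7 with a charge of -0.10 e. The saddle point then has N2 with a charge of -0.19 e at the transition state and N7 with a charge of -0.04 e.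

B: How many stages does the path have?

A: Along the path the bonds change in one stage.

B: Where on that path does the saddle point lie?

A: N2-N7 stands at 39% of its change in bond order at the transition state. The blind forecast that the transition state would be central does not hold: this is an early transition state.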